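`CC[C:6](C)=[N+:5]=[N-:7].COC[C:2]#[CH:8]>>CC[C@@:6]1(C)[N:5]=[N:7][CH:8]=[C:2]1COC`

`CC[C:6](C)=[N+:5]=[N-:7].C[C:2]#[CH:8]>>CC[C@@:6]1(C)[N:5]=[N:7][CH:8]=[C:2]1C`

Each of the two reactions drawn here, read from left to right, is a 1,3-dipolar cycloaddition of a diazo compound to an alkyne.

One change separates the two: the methoxymethyl member has a methoxymethyl group on C2 of the alkyne, and the methyl member has a methyl group there. Everything else in the drawings is identical. The changed group sits directly on C2, one of the two reacting alkyne carbons. The diazo compound is the same molecule in both members. C6 carries one methyl and one ethyl group, N5 is the middle atom of the diazo unit with the formal plus charge, and N7 is the end atom with the formal minus charge. The alkyne is terminal, so C8 carries a hydrogen and is otherwise bonded only to C2. Two bonds form: C6-C2 and N7-C8. Nothing breaks as drawn. C6-N5 drops to a single bond, and C2-C8 goes from triple to double. Each product is a five-membered ring of C6, N5, N7, C8 and C2, with a double bond between N5 and N7, another between C2 and C8, and the changed group on C2. C6 is now a saturated stereocentre holding the methyl, the ethyl, N5 and C2.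

The two barriers have the same kind of zero: the separated molecules; the energies in both media rest on the geometries optimised in the gas phase; no lower barrier is named where the two lie within 1.0 kcal/mol; all barriers here are electronic energies from one level, B3LYP-D3(BJ)/def2-SVP.

In the gas phase the calculation gives 8.0 kcal/mol for the methoxymethyl member and 12.0 kcal/mol for the methyl member; the gap is 4.0 kcal/mol, and the lower barrier is the methoxymethyl member's.

The methoxymethyl member's barrier stands at 8.6 kcal/mol and the methyl member's at 12.7 kcal/mol in a conductor-like polarizable continuum model of toluene: the two lie 4.1 kcal/mol apart, and the methoxymethyl member has the lower barrier.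

From the gas phase to the conductor-like model of toluene the methoxymethyl member's barrier moves by +0.6 kcal/mol and the methyl member's by +0.7 kcal/mol; the gap between the two, counted as the methyl member's barrier less the methoxymethyl member's, changes from +4.0 kcal/mol to +4.1 kcal/mol, by 0.1 kcal/mol.

Across 406 counted pairs of 379 reactions in this class, a single barrier moves by a median of 0.9 kcal/mol, the gap of a pair by a median of 0.3 kcal/mol, signs left aside; eight of ten gaps stay within 0.7 kcal/mol; counted over the 281 pairs whose gap is called in the gas phase: the same order in the conductor-like model of toluene in 261, the other order in none, too close to call in 20; this pair is one of those counted.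

Turning to a further pair of the class, what the gap is in the gas phase serves as the estimate in the conductor-like model of toluene, and eight of ten stay within 0.7 kcal/mol of that; a single barrier is another matter: its median move, 0.9 kcal/mol, is at least twice the gap's, 0.3 kcal/mol; what is counted is what the change of medium does to a pair's gap, not the error of the continuum model.

This pair's gap moves by 0.1 kcal/mol, within the allowance of 0.7 kcal/mol; the order of the two holds, with the methoxymethyl member the lower in the gas phase as in the conductor-like model of toluene.

How often such an estimate holds was counted on some computed cases of the class; for further cases it may hold less often.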